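In the reaction as drawn, `COC[C:1](=[C:2]=[O:9])[C:4](C)=[O:8].C[C:6]#[CH:3]>>COC[c:1]1[c:2](=[O:9])[cH:3][c:6](C)[o:8][c:4]1C`, a methoxymethyl group stands on C1, a methyl group on C4 and a methyl group on C6, while C3 bears a hydrogen. As drawn, from left to right, this step is a [4+2] cycloaddition of an alpha-oxoketene with an alkyne to a 4H-pyran-4-one. In the alpha-oxoketene `COC[C:1](=[C:2]=[O:9])[C:4](C)=[O:8]`, C1, C2 and O9 make up the ketene unit, joined by two double bonds, and C4 with O8 is the carbonyl of the acetyl group attached to C1. The alkyne `[CH:3]#[C:6]C` has its triple bond between C3 and C6. Two bonds form: the new bond O8-C6 links the acetyl oxygen to the alkyne carbon that bears the methyl group, and the new bond C2-C3 links the central ketene carbon to the alkyne carbon that bears the hydrogen. O8-C4 drops to a single bond, C1-C2 drops to a single bond, and C4-C1 rises to a double bond. C6-C3, a triple bond in the alkyne, is a double bond in the product. The product `COC[c:1]1[c:4](C)[o:8][c:6](C)[cH:3][c:2]1=[O:9]` contains a six-membered ring of C1, C2, C3, C6, O8 and C4. One level serves throughout, B3LYP-D3(BJ)/def2-SVP, and the energies are electronic; every structure stays as optimised in the gas phase; a solvent model changes the energy alone; a barrier is counted from the separated molecules. This step's barrier is 13.4 kcal/mol in the gas phase and 14.7 kcal/mol in a conductor-like polarizable continuum model of toluene; that makes a shift of +1.3 kcal/mol. Taking the 277 counted steps of the class together, the barrier shifts by a median of +1.4 kcal/mol, in eight of ten steps by +0.8 kcal/mol to +1.8 kcal/mol; this step is one of the counted; it lies within that span. Turning to a further step of this class, to get the barrier in the conductor-like model of toluene, add 1.4 kcal/mol to the one in the gas phase, plus or minus 0.6 kcal/mol (so far does the span reach from its median); the margin speaks of the shift alone and leaves open whether the continuum model is right. This step's barrier by the rule is 13.4 kcal/mol plus 1.4 kcal/mol, which is 14.8 kcal/mol, beside 14.7 kcal/mol computed in the conductor-like model of toluene; the two lie 0.1 kcal/mol apart, inside the margin; had nothing been added, 1.3 kcal/mol would lie between the two.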